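Study notes, one step. In the substrate `c1c(ccc(c1)[C@@H]1N(C(c2cccn[c:2]2[Cl:8])=O)N=C(c2ccc(OC)cc2)C1)Br`, C2 is a pyridine ring carbon and bears Cl8. Its two ring neighbours are the ring nitrogen and the carbon carrying the carbonyl group, and that carbonyl group sits on a nitrogen of the pyrazoline ring. The pyrazolide `c1cc[n-:5]n1` carries its formal negative charge on N5. The whole step as drawn: `c1cc(Br)ccc1[C@H]1CC(=NN1C(c1[c:2]([Cl:8])nccc1)=O)c1ccc(cc1)OC.c1[n-:5]ncc1>>c1c(ccc(OC)c1)C1C[C@H](c2ccc(Br)cc2)N(N=1)C(c1cccn[c:2]1-[n:5]1nccc1)=O.[Cl-:8]`. C2-N5 forms and C2-Cl8 breaks.

The change drawn is an attack by an anionic nucleophile at a halogen-bearing aromatic carbon.

From the structures, C2 should be strongly activated. The forecaster reasoned that the ring nitrogen could take up negative charge. It reasoned that the carbonyl group would withdraw electron density and help spread charge from the ring. The forecaster thought the acylated pyrazoline would twist the carbonyl group and limit its help. The forecaster judged the pyrazolide to be a stabilised and fairly soft anion, so its attack should not be barrierless. The forecaster reasoned that contacts between the partners would be partly given up as the anion moved onto the ring. It expected those costs to set the height of the barrier. The forecaster thought chloride a good leaving group, so it pictured the C2-N5 bond as substantially formed at the saddle point. It expected a clearly stretched C2-Cl8 bond at the saddle point and an incomplete departure of chloride.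

Now the saddle point, beginning with the new bond. The computed structure shows C2-N5 of length 1.91 Å in the transition state, and the other picture to set beside it has C2-N5 measuring 1.41 Å in the path's last minimum. The blind guess of 1.85 Å for C2-N5 in the transition state is 0.06 Å shorter than the calculated value.

On the chlorine side, the two pictures give a C2-Cl8 distance of 1.73 Å in the path's first minimum and C2-Cl8 measuring 1.79 Å in the transition state. The guess of 2.00 Å for C2-Cl8 is 0.21 Å longer than the calculated value.

Next, the bonding itself: Wiberg bond orders and charges are from GFN2-xTB. The saddle point has a C2-N5 bond order of 0.45 at the saddle and a C2-Cl8 bond order of 0.91.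

Which partner gives electrons? The pyrazolide has given up charge at the saddle point, and the substrate has taken up charge at the saddle point.

How high is the step?

Behind energies and structures stands OrbMol v2, a neural network potential.

For the energies, numbers mean gas-phase free energy (1 atm, 298 K, low modes treated after Grimme), measured from the partners' complex, unless noted. This step has a barrier that comes to 23.5 kcal/mol. The blind forecast of 13.0 kcal/mol for the barrier lies 10.5 kcal/mol under the calculated value. The path was followed from one starting conformer.

The overall balance of the step is a reaction energy of -10.6 kcal/mol between the minima at either end, the products staying together as one complex. The potential was fitted to ωB97M-V in def2-TZVPD. The energy of the saddle point was lowered by three tenths of a kcal/mol, a shift fitted to DFT on steps of this kind.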